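The bonds to make and break: `CO/[C:6](=[N:8]\C)[N-:4][N+:2]#[C:9]c1cccc(F)c1>>CO[c:6]1[n:8](C)[c:9](-c2cccc(F)c2)[n:2][n:4]1` makes C9-N8 and breaks nothing outright. The step drawn here, read from left to right, is a ring closure of an N-imidoyl nitrile imine to a 4H-1,2,4-triazole.

The reactant is that nitrile imine, a neutral molecule with two formal charges in it. The chain C9, N2, N4 is the nitrile imine part: C9 is triple-bonded to N2, N2 holds the formal plus charge, and N4 holds the formal minus charge. C9 also carries a phenyl ring with a fluorine meta to C9. The imidoyl part hangs on N4 through C6. C6 carries a methoxy group and a double bond to N8, and N8 carries a methyl group; the C6-N8 double bond is drawn with the methyl and the methoxy group cis across it. The new bond joins the two ends of the five-atom chain C9, N2, N4, C6, N8. In the product those five atoms make up a five-membered ring, and the formal charges are gone. In a Kekulé drawing of it, N4-C6 rises to a double bond, C6-N8 drops to a single bond, and C9-N2, triple on the left, is a double bond. N8 ends with three single bonds: to C6, to C9 and to its methyl. The two adjacent ring nitrogens are N2 and N4, each bare of any substituent.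

One level serves throughout, B3LYP-D3(BJ)/def2-SVP, and the energies are electronic; each barrier stands above the reactant at its lowest located minimum; no structure was relaxed in a solvent model: each such model acts on the gas-phase geometries as they are. From the gas phase to a conductor-like polarizable continuum model of acetonitrile this step's barrier goes from 5.5 kcal/mol to 6.7 kcal/mol, a shift of +1.2 kcal/mol with the change of medium. Among the steps counted for the class, 44 in all, the same change of medium shifts the barrier by +0.9 kcal/mol in the median, and by +0.3 kcal/mol to +1.4 kcal/mol in eight of ten; this step belongs to those counted and lies within that span. If a further step of this class is in question, the barrier in the conductor-like model of acetonitrile is estimated as the one in the gas phase plus 0.9 kcal/mol, the margin being 0.6 kcal/mol, the span's greatest distance from the median; the margin is on the shift alone, not on how true the continuum model is; at 0.6 kcal/mol the margin is over half of the median's 0.9 kcal/mol: the rule says which way the barrier shifts rather than how far. For the step at hand, 5.5 kcal/mol plus 0.9 kcal/mol gives 6.4 kcal/mol, while the conductor-like model of acetonitrile gives 6.7 kcal/mol, a distance of 0.3 kcal/mol, inside the margin; with nothing added the gap would be 1.2 kcal/mol.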